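`N#Cc1ccc([N:7]=[N+:9]=[N-:8])cc1.CO[CH:4]=[CH2:5]`

Let us begin with the ring of five reacting atoms, N7, N9, N8, C4 and C5, and put the whole step on the board: `N#Cc1ccc([N:7]=[N+:9]=[N-:8])cc1.CO[CH:4]=[CH2:5]>>CO[C@@H:4]1[N:8]=[N:9][N:7](c2ccc(C#N)cc2)[CH2:5]1`. As drawn, from left to right, this step is a 1,3-dipolar cycloaddition of an azide to an alkene. Let us read the drawing slowly. N7 carries the benzene ring with its cyano group, N9 stands in the middle of the azide, and N8 is its terminal atom. C4 carries the methoxy group, and C5 is the methylene end. Two bonds form, N7-C5 and N8-C4. C5-C4 drops to a single bond, and N7-N9 drops to a single bond. This one saddle point can be quoted as several correct numbers, and that leaves us with two questions. Which kind of energy do we mean, and from which starting point do we count?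

We need a convention before we write anything down. Here the level is ωB97M-V/def2-TZVP//B3LYP-D3(BJ)/def2-SVP in the gas phase, energies are told in electronic energy and a barrier is measured from the separated molecules, save where something else is named. On that convention, the calculation places the saddle point at a barrier that comes to 23.3 kcal/mol above the separated molecules, in electronic energy at ωB97M-V/def2-TZVP//B3LYP-D3(BJ)/def2-SVP in the gas phase. Now we go through the kinds of energy in turn. Zero-point energy is the vibrational energy that a molecule keeps even in its lowest vibrational state. Adding this term, we write a barrier that comes to 23.9 kcal/mol above the separated molecules, in electronic energy with zero-point energy at ωB97M-V/def2-TZVP//B3LYP-D3(BJ)/def2-SVP in the gas phase. Going from electronic energy to electronic energy with zero-point energy at B3LYP-D3(BJ)/def2-SVP in the gas phase moves the barrier, counted from the separated molecules, by 0.6 kcal/mol: the two values count as about the same. Enthalpy is next on the board, with a barrier that comes to 23.6 kcal/mol above the separated molecules, in enthalpy at ωB97M-V/def2-TZVP//B3LYP-D3(BJ)/def2-SVP in the gas phase. Free energy gets its own column, where we write a barrier that comes to 35.6 kcal/mol above the separated molecules, in free energy (harmonic, 1 atm) at ωB97M-V/def2-TZVP//B3LYP-D3(BJ)/def2-SVP in the gas phase. Going from electronic energy to free energy (harmonic, 1 atm) at B3LYP-D3(BJ)/def2-SVP in the gas phase raises the barrier, counted from the separated molecules, by 12.3 kcal/mol. We change the treatment of the low modes and put down a barrier that comes to 36.8 kcal/mol above the separated molecules, in free energy (low modes after Grimme, 1 atm) at ωB97M-V/def2-TZVP//B3LYP-D3(BJ)/def2-SVP in the gas phase. We change the standard state and put down a barrier that comes to 33.7 kcal/mol above the separated molecules, in free energy (harmonic, 1 M) at ωB97M-V/def2-TZVP//B3LYP-D3(BJ)/def2-SVP in the gas phase. With both changes in place, the column ends on a barrier that comes to 34.9 kcal/mol above the separated molecules, in free energy (low modes after Grimme, 1 M) at ωB97M-V/def2-TZVP//B3LYP-D3(BJ)/def2-SVP in the gas phase.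

Now for the starting point. The two partners can begin apart, or they can begin in the complex that they form. Starting from that complex, the same saddle point carries a barrier that comes to 26.3 kcal/mol above the complex of the two partners, in electronic energy at ωB97M-V/def2-TZVP//B3LYP-D3(BJ)/def2-SVP in the gas phase. The free-energy column has its entry here too, a barrier that comes to 28.8 kcal/mol above the complex of the two partners, in free energy (harmonic, 1 atm) at ωB97M-V/def2-TZVP//B3LYP-D3(BJ)/def2-SVP in the gas phase. How far apart do the two starting points lie? Counted from the complex of the two partners the barrier in electronic energy at B3LYP-D3(BJ)/def2-SVP in the gas phase is 5.0 kcal/mol higher than counted from the separated molecules. The depth of the complex is no sharp number here: in a double-zeta basis close partners borrow each other's basis functions, and that lowers both the complex and the transition state by a few kcal/mol against the separated molecules.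

Where does the step lead? We write a reaction energy that comes to -22.0 kcal/mol between the minima at the two ends of the path, in electronic energy at B3LYP-D3(BJ)/def2-SVP in the gas phase. We add a reaction energy that comes to -27.1 kcal/mol between the minima at the two ends of the path, in electronic energy at ωB97M-V/def2-TZVP//B3LYP-D3(BJ)/def2-SVP in the gas phase.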